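Which bonds have to be made and which broken in `CC(=O)[C:3]#[N+:8][O-:2].CN(C)C(=O)[C:5]#[CH:9]>>CC(=O)[c:3]1[n:8][o:2][c:5](C(=O)N(C)C)[cH:9]1`? The step drawn here, read from left to right, is a 1,3-dipolar cycloaddition of a nitrile oxide to an alkyne. Two bonds have to be made, C3-C9 and O2-C5, and no pair of bonded atoms comes apart. What are the two molecules on the left? One is the nitrile oxide `CC(=O)[C:3]#[N+:8][O-:2]`: a chain of C3, N8 and O2, with a triple bond C3-N8, a formal plus charge on N8, a formal minus charge on O2 and an acetyl group on C3. The other is the alkyne `[CH:9]#[C:5]C(=O)N(C)C`: a triple bond C9-C5, with a dimethylamide group on C5 and a hydrogen on C9. And on the right? The product `CC(=O)[c:3]1[cH:9][c:5](C(=O)N(C)C)[o:2][n:8]1` is an isoxazole, a ring of five atoms that you read as O2, N8, C3, C9, C5, and it carries no formal charges. Where do the groups stand in it? You find the acetyl group on C3, next to N8 and C9, and the dimethylamide group on C5, next to O2 and C9. In that ring, C3-N8 and C9-C5 are each drawn as a double bond when you localise the bonds. Electronic energies in the gas phase are used throughout; each reaction energy is taken between the separate, relaxed molecules of the two sides; only the level of the energy changes: the geometries are those of B3LYP-D3(BJ)/def2-SVP. From B3LYP-D3(BJ)/def2-SVP to ωB97M-V/def2-TZVP this step's reaction energy goes from -84.0 kcal/mol to -87.6 kcal/mol: the reaction energy shifts by -3.6 kcal/mol. Within the class, over 231 counted steps, the median shift is -3.5 kcal/mol, with eight of ten between -4.5 kcal/mol and -2.6 kcal/mol; among those counted, this step lies inside that span. Given a further step of the class, take 3.5 kcal/mol off the value at B3LYP-D3(BJ)/def2-SVP, and the result estimates its reaction energy at ωB97M-V/def2-TZVP, usually to within 1.0 kcal/mol (how far the span above reaches from its median); the margin tells how well the one level can stand in for the other in this class, not how accurate either is. On this step: -84.0 kcal/mol less 3.5 kcal/mol gives -87.5 kcal/mol, against -87.6 kcal/mol at ωB97M-V/def2-TZVP; 0.1 kcal/mol apart, inside the margin.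

How often such an estimate holds was counted on some computed cases of the class; for further cases it may hold less often.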